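What does the step `COC(=O)c1ccc([C@@H:7]([F:5])[CH2:6][SiH3:9])cc1>>COC(=O)c1ccc([CH:7]=[CH2:6])cc1.[F:5][SiH3:9]` do to its bonds, and what does the calculation give for it and for a further step of its class?

Si9-F5 forms, while Si9-C6 and C7-F5 break. The step drawn here, read from left to right, is a four-centre beta-elimination of a 2-substituted ethylsilane.

The reactant, `COC(=O)c1ccc([C@@H:7]([F:5])[CH2:6][SiH3:9])cc1`, is a benzene ring carrying a methyl ester group and, para to that group, the carbon C7. C7 bears F5, one hydrogen and C6, and the drawing gives it a defined configuration. C6 is a methylene carbon bonded to C7 and Si9, and Si9 carries three hydrogens. F5 and Si9 stand on adjacent carbons. The product side has two molecules. One, `[CH2:6]=[CH:7]c1ccc(C(=O)OC)cc1`, is a styrene with the methyl ester group para to its vinyl group, and C6 and C7 are the two carbons of that vinyl group. C6-C7 rises to a double bond, and the stereocentre at C7 is gone. The other, `[F:5][SiH3:9]`, is fluorosilane, in which Si9 carries F5 and the three hydrogens. F5 passes from C7 to Si9, and C6 ends as the terminal methylene carbon. All three species are drawn neutral.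

A reaction energy is the difference between the separate, relaxed molecules of the two sides; the energies are electronic, in the gas phase; one set of geometries, optimised at B3LYP-D3(BJ)/def2-SVP, serves both levels. This step's reaction energy is -15.4 kcal/mol at B3LYP/def2-SVP and -9.7 kcal/mol at B3LYP-D3(BJ)/def2-SVP, a shift of +5.7 kcal/mol. In this class, with 158 steps counted, the median shift is +5.8 kcal/mol and eight of ten fall between +4.3 kcal/mol and +7.7 kcal/mol; this step, one of those counted, lies inside that span. With a further step of this class in hand, the reaction energy at B3LYP-D3(BJ)/def2-SVP is estimated as the one at B3LYP/def2-SVP plus 5.8 kcal/mol; the margin is 1.9 kcal/mol (how far the span above reaches from its median); that margin is on the change of level alone. For this step the rule yields -15.4 kcal/mol plus 5.8 kcal/mol, that is -9.6 kcal/mol, where B3LYP-D3(BJ)/def2-SVP gives -9.7 kcal/mol, 0.1 kcal/mol away, inside the margin.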